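I look at the groups next to the metal first. Here is the step: `[Rh+2:4]<-1<-2<-3<-4([O:5]C(C)=[O:6])(<-[n:3]5c6ccccc6c(cc5-c5cc(cc([cH:1]5)F)F)Oc5ccccc5)<-[c]5(C)[c-]1([c]2([c]3(C)[c]54C)C)C>>[Rh+2:4]<-1<-2<-3<-4<-5(<-[O:5]=C(C)[OH:6])(<-[c]6([c-]1([c]4([c]3(C)[c]62C)C)C)C)[c:1]1c(F)cc(F)cc1-c1cc(c2ccccc2[n:3]15)Oc1ccccc1`

The ligands on Rh4 at the start include pentamethylcyclopentadienyl and acetate. N3 sits on Rh4 as well, and it belongs to a quinoline. O5 holds the acetate to the metal, and O6 hangs free. A neural network potential named OrbMol v2 produced both energies and geometries. I keep reading the ligands. The quinoline carries a phenoxy group and, on the carbon beside N3, a difluorophenyl ring. C1 belongs to that ring. It holds H1, and a fluorine sits on the carbon beside it. At the start C1 is within reach of Rh4, a contact that is not drawn. In the drawing Rh4-C1 and H1-O6 form while C1-H1 breaks. The drawing shows a metalation of an aromatic carbon by rhodium, with the proton passed to a bound carboxylate. I note the terms of the count. The complex carries a single positive charge in all, and no counterion was included. Opening the carboxylate chelate comes before this step and is not in the barrier.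

The forecaster had the drawing, the kind of step and a note on the starting form, and no number. It reasoned that the aryl ring was already tilted toward the metal, so much of the cost of turning the ring and making room had been paid, and only a short proton transfer remained, through a ring of Rh4, O5, the acetate carbon, O6, H1 and C1. It judged that the two fluorines withdrew electron density, which made H1 more acidic and strengthened the new bond from C1 to the metal, while the cationic metal pulled on the arene as well. The crowded ring on the metal and the rigid metallacycle added some strain, though not much, and it settled on a modest barrier. It pictured the saddle with the bond from C1 to Rh4 only slightly longer than in the product. It kept H1 clearly stretched from carbon yet still nearer to it than a symmetric transfer would, as the acidic hydrogen moved readily to the basic O6. For the energy change it weighed the strong aryl-metal bond against acetic acid, a weaker neutral donor than acetate, and called the step mildly downhill.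

Now the calculation. Where does C1 go? At the outset Rh4-C1 is 2.53 Å, at the top 2.22 Å, at the finish 2.04 Å. The guess for Rh4-C1 at the saddle, 2.20 Å, came out 0.02 Å too short. How does the hydrogen travel? C1-H1 passes from 1.10 Å at the outset to 1.30 Å at the top. On C1-H1 at the saddle point the forecaster offered 1.33 Å, which is 0.03 Å too long. H1-O6 moves from 1.34 Å at the top to 0.98 Å at the finish. The angle C1-H1-O6 is 171° at the top. I check the other contacts on Rh4. Rh4-N3 measures 2.13 Å at the top, against 2.14 Å at the outset and 2.11 Å at the finish. Rh4-O5 moves from 2.05 Å at the outset to 2.10 Å at the top and to 2.18 Å at the finish. The angle N3-Rh4-C1 runs from 76° at the top to 77° at the finish. The angle O5-Rh4-C1 is 98° at the top.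

What does the climb cost? OrbMol v2 imitates ωB97M-V/def2-TZVPD; a small network taught at this level on similar steps corrected its electronic energies. Zero-point energy is missing from the electronic energies, while a hydrogen moves in this step. The zero is the starting form, with gas-phase electronic energy. I read a barrier that comes to 4.3 kcal/mol. The path started from a single initial conformer. On the barrier the forecaster named 10.0 kcal/mol, which is 5.7 kcal/mol too high. I also read a barrier that comes to 15.0 kcal/mol for the way back. The step ends 10.7 kcal/mol below its start. For the end minus the start the forecast was -4.0 kcal/mol, 6.7 kcal/mol too high.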